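`C[SiH:2](C)[CH2:1][C:7](c1c(F)c(F)c(F)c(F)c1F)=[O:6]`

A: Both reactions carry a dimethylsilyl group on C1 and a carbonyl carbon C7 bonded to O6, and in both that silicon, Si2, moves from C1 to O6. Si2-O6 forms, Si2-C1 breaks, C1-C7 rises to a double bond and C7-O6 drops to a single bond.

B: What is changed, then, and where does it sit?

A: One group on C7: pentafluorophenyl in `C[SiH:2](C)[CH2:1][C:7](c1c(F)c(F)c(F)c(F)c1F)=[O:6]>>C[SiH:2](C)[O:6][C:7](c1c(F)c(F)c(F)c(F)c1F)=[CH2:1]` and trimethylsilyl in `C[Si](C)(C)[C:7]([CH2:1][SiH:2](C)C)=[O:6]>>C[Si](C)(C)[C:7](=[CH2:1])[O:6][SiH:2](C)C`. C7 keeps its neighbours; it stands next to C1, which loses Si2, and next to O6, which takes it up.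

B: That places the group beside both ends of the migration. How high is the barrier in each member, how far has each silicon bond come at each transition state, and where does each step end?

A: Energies are given in electronic energy at ωB97M-V/def2-TZVP//B3LYP-D3(BJ)/def2-SVP in the gas phase, unless something else is named, and a barrier is counted from the reactant at its lowest located minimum. In the calculation, going from the pentafluorophenyl member to the trimethylsilyl member lowers the barrier in electronic energy above the reactant at its lowest located minimum at ωB97M-V/def2-TZVP//B3LYP-D3(BJ)/def2-SVP in the gas phase by 4.0 kcal/mol, from 33.1 kcal/mol to 29.1 kcal/mol.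

B: Start with the pentafluorophenyl member. C7 is bonded to C1, and C1 holds Si2. The bond to ask about next is Si2-C1, then Si2-O6. How far has each come?

A: Bond orders are Wiberg bond orders in the IAO basis and charges are IAO charges, at B3LYP-D3(BJ)/def2-SVP. At the transition state of the pentafluorophenyl member, Si2-C1 and Si2-O6 are about equally far along.

B: And with trimethylsilyl on C7, how do Si2-O6 and Si2-C1 stand?

A: At the transition state of the trimethylsilyl member, Si2-O6 and Si2-C1 are about equally far along. Along the path, the transition state is central in both members.

B: What do the charges on Si2, C1 and O6 do, and how evenly do the bonds change?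

A: The two members are about the same in the mean share of their change in bond order that the two forming and breaking bonds have made, the charge on Si2, the charge on C1, the charge on O6 and the synchronicity, all at the transition state.

B: Then the end of each step: how do the two reaction energies stand?

A: Computed across the whole step, the reaction energy in electronic energy between the separate, relaxed molecules of the two sides at ωB97M-V/def2-TZVP//B3LYP-D3(BJ)/def2-SVP in the gas phase for the trimethylsilyl member, -13.8 kcal/mol, is lower than that for the pentafluorophenyl member, -10.3 kcal/mol.

B: And the barriers at the level of the geometry itself, how do they stand?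

A: In that calculation, the barrier in electronic energy above the reactant at its lowest located minimum at B3LYP-D3(BJ)/def2-SVP in the gas phase for the trimethylsilyl member, 33.0 kcal/mol, is lower than that for the pentafluorophenyl member, 36.3 kcal/mol.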